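`Cl[C:6]#[N+:7][O-:1].CO[C:4]1=[CH:5]CCCC1=O`

Two bonds have to be made. C6-C5 forms between the carbon atom of the nitrile oxide and the ring carbon that carries a hydrogen, and O1-C4 forms between the oxygen atom of the nitrile oxide and the ring carbon that carries the methoxy group. In the same step C6-N7 drops to a double bond and C5-C4 drops to a single bond; no bond in the drawn structures breaks outright. The step as a whole is `Cl[C:6]#[N+:7][O-:1].CO[C:4]1=[CH:5]CCCC1=O>>CO[C@@:4]12C(=O)CCC[C@@H:5]1[C:6](Cl)=[N:7][O:1]2`.

The nitrile oxide, `Cl[C:6]#[N+:7][O-:1]`, carries a chlorine atom on C6. Its chain runs from the chlorine through C6 and N7 to O1, with a formal positive charge on N7 and a formal negative charge on O1. The other reactant, `CO[C:4]1=[CH:5]CCCC1=O`, is a cyclohexenone: a six-membered carbon ring that holds a ketone carbonyl group, three methylene groups and the double bond between C4 and C5. C4 stands next to the carbonyl carbon and carries the methoxy group through its oxygen, so it has no hydrogen. C5 carries one hydrogen and is joined to a ring methylene group.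

The product, `CO[C@@:4]12C(=O)CCC[C@@H:5]1[C:6](Cl)=[N:7][O:1]2`, is bicyclic: a new five-membered ring of O1, N7, C6, C5 and C4 shares two atoms, C4 and C5, with the six-membered carbon ring. The chlorine atom stays on C6, and the formal charges of the nitrile oxide are gone. C4 now has four neighbours: the methoxy oxygen, O1, C5 and the carbonyl carbon. The ketone carbonyl group and the three methylene groups remain in the six-membered ring, and C5 keeps its hydrogen. C4 and C5 are both stereocentres in the product, each drawn with a defined configuration.

51 reactions that we have computed ourselves make up a card of this reaction's class: each, as drawn, a 1,3-dipolar cycloaddition of a nitrile oxide to an alkene, each with a path that joins its two ends; all of them pair a nitrile oxide with a cyclic enone, and vary in the group on the nitrile oxide's carbon and in the group on the double-bond carbon beside the carbonyl carbon of the cyclohexenone. The level is ωB97M-V/def2-TZVP//B3LYP-D3(BJ)/def2-SVP in the gas phase, the energies are electronic, and a barrier counts from the separated molecules. On the card the middle eight tenths of the barriers run from 8.6 kcal/mol to 14.5 kcal/mol, around a median of 12.2 kcal/mol. As an estimate for a member left out, the median of the others has a mean absolute error of 2.0 kcal/mol; for 57% of the members it lies within two kcal/mol. This reaction's own estimate, made without it, is 12.2 kcal/mol. Its calculated barrier is 7.9 kcal/mol. That lies under the lower end of the span of the card's middle eight tenths. The estimate is 4.3 kcal/mol too high; this miss is larger than the card's mean error, 2.0 kcal/mol. At the saddle point, C6-C5: between 2.12 Å and 2.28 Å in eight of ten of the card's reactions, 2.21 Å by the card's estimate, 2.28 Å in the calculation; O1-C4: between 2.20 Å and 2.56 Å in eight of ten of the card's reactions, 2.31 Å by the card's estimate, 2.67 Å in the calculation. The saddle point is early, judged by how far the bond changes have come.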